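`COC[N+:9]([BH3-:1])=[C:3](C)C`

H1-C3 has to form and B1-H1 has to break in `COC[N+:9]([BH3-:1])=[C:3](C)C>>COC[N:9]([BH2:1])[CH:3](C)C`. The step drawn here, read from left to right, is a hydride shift from boron to carbon in the Lewis adduct of a borane and an imine. The step starts from the Lewis adduct of the borane and the imine, and the B-N bond stays; the saddle point and the path are computed here for that adduct alone, in the gas phase.

Look at the atoms around that hydrogen. B1 carries three hydrogens on the left, H1 among them, and two on the right. N9 is bound to B1, to C3 and to a methoxymethyl group. C3 carries two methyl groups and, on the left, a double bond to N9. On the right, C3-N9 drops to a single bond, and the formal plus charge on N9 and the formal minus charge on B1 are gone. B1 and C3 are both bound to N9, so H1 has to cross from one neighbour of that nitrogen to the other.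

What does the crossing look like at the saddle point? How close has H1 come to C3, and how far has it moved from B1? The optimised structure has 1.91 Å for H1-C3 and 1.26 Å for B1-H1 at the transition state. To put those in scale, take a B1-H1 distance of 1.22 Å at the reactant end of the path and an H1-C3 distance of 1.10 Å at the product end of the path.

How far has each bond changed? Here charges are IAO charges and bond orders are Wiberg bond orders in the IAO basis, at B3LYP-D3(BJ)/def2-SVP. The calculation has H1-C3 with a bond order of 0.12 at the transition state and B1-H1 with a bond order of 0.78. H1-C3 has made 12% of its change in bond order, and B1-H1 has made 20% of its change in bond order. On average the two forming and breaking bonds stand at 16% of their change in bond order, and the saddle point is early.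

And the two bonds to N9, where C3-N9 has to lose its double bond and B1-N9 stays? The same structure has C3-N9 with a bond order of 1.36 at the transition state and B1-N9 with a bond order of 0.70.

Which way does charge run during the crossing? For the hydrogen in transit, the calculation has a charge of -0.04 e on H1 at the reactant end of the path and a charge of 0.01 e on H1 at the transition state. Its old partner has a charge of -0.37 e on B1 at the reactant end of the path and a charge of -0.28 e on B1 at the transition state. Its new partner has a charge of 0.23 e on C3 at the reactant end of the path and a charge of 0.31 e on C3 at the transition state.

What does the crossing cost, and where does it end? Unless something else is named, an energy here is a free energy (low modes after Grimme, 1 M) at ωB97M-V/def2-TZVP on geometries from B3LYP-D3(BJ)/def2-SVP in the gas phase and a barrier is counted from the reactant at its lowest located minimum. The path runs in one stage. The climb to the saddle point comes out as a 24.1 kcal/mol barrier in free energy (low modes after Grimme, 1 M) above the reactant at its lowest located minimum at ωB97M-V/def2-TZVP//B3LYP-D3(BJ)/def2-SVP in the gas phase. The step ends with a -22.5 kcal/mol reaction energy in free energy (low modes after Grimme, 1 M) between the reactant and the product, each at its lowest located minimum at ωB97M-V/def2-TZVP//B3LYP-D3(BJ)/def2-SVP in the gas phase.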